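Bonds to make and break in `C[Si](C)(C)C/[CH:2]=[CH:1]/[CH2:9][O:8][CH:4]=[CH2:3]>>C[Si](C)(C)C[C@@H:2]([CH2:3][CH:4]=[O:8])[CH:1]=[CH2:9]`: C3-C2 forms, O8-C9 breaks. As drawn, from left to right, this step is a Claisen-type [3,3]-sigmatropic rearrangement of an allyl vinyl or allyl aryl ether, sulfide or amine.

The reactant is an open-chain ether with two carbon arms on O8. One arm is the vinyl unit, with C4 bonded to O8 and C3 as its terminal methylene. The other is the allyl unit, with the methylene C9 bonded to O8, then C1, then C2. C2 carries one hydrogen and a trimethylsilylmethyl group, and the double bond between C1 and C2 is drawn E. C1 and C4 each carry one hydrogen. The new bond C3-C2 joins the methylene end of the vinyl unit to the substituted end of the allyl unit. O8 leaves C9 and stays on C4: C4-O8 rises to a double bond, and C3-C4 drops to a single bond. C9-C1 rises to a double bond, and C1-C2 drops to a single bond. At the saddle point the reacting atoms form a ring of six atoms, a boat. The product is an aldehyde with C4 as its carbonyl carbon, joined through the methylene C3 to C2. C2 is drawn as a stereocentre, bearing hydrogen, the trimethylsilylmethyl group, C3 and a vinyl group made of C1 and C9.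

The zero of every barrier is the reactant at its lowest located minimum; the level is B3LYP-D3(BJ)/def2-SVP throughout, and the kind of energy is electronic; a solvent model enters by single points alone, on the geometries optimised in the gas phase. The barrier of this step is 30.6 kcal/mol in the gas phase, 28.4 kcal/mol in a conductor-like polarizable continuum model of acetonitrile; that makes a shift of -2.2 kcal/mol. In the class as counted, 2,229 steps, the barrier shifts by a median of -1.2 kcal/mol, in eight of ten steps by -2.1 kcal/mol to -0.2 kcal/mol; this step, itself counted, lies below that span. For a further step that belongs to this class, the barrier in the gas phase less 1.2 kcal/mol serves as the estimate of the one in the conductor-like model of acetonitrile, the margin being 1.0 kcal/mol (so far does the span reach from its median); the margin tells how well the one medium's barrier can stand in for the other's, nothing on the continuum model's accuracy; at 1.0 kcal/mol the margin is over half of the median's 1.2 kcal/mol: the rule says which way the barrier shifts rather than how far. For the step at hand, 30.6 kcal/mol less 1.2 kcal/mol gives 29.4 kcal/mol, beside 28.4 kcal/mol computed in the conductor-like model of acetonitrile, a distance of 1.0 kcal/mol, inside the margin; with nothing taken off the gap would be 2.2 kcal/mol; a step past the span's end nearer the median may still be inside the margin, which goes by the longer side.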